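`C[c:5]1[n:1][n:7](C#N)[c:2](=O)[o:4]1`

The bonds to mark are C5-O4 and N7-C2 in `C[c:5]1[n:1][n:7](C#N)[c:2](=O)[o:4]1>>C[C:5]#[N+:1][N-:7]C#N.O=[C:2]=[O:4]`. As drawn, from left to right, this step is a loss of carbon dioxide from a 1,3,4-oxadiazol-2(3H)-one to a nitrile imine. Both of these bonds break, and no new bond forms between atoms that were apart. The reactant is a five-membered ring of C5, N1, N7, C2 and O4. C5 carries a methyl group, N7 carries a cyano group, and C2 carries a doubly bonded oxygen outside the ring. O4 bridges C2 and C5. Breaking both bonds opens the ring into two molecules: C2 with its two oxygens is carbon dioxide, and C5, N1 and N7 make the open chain of the nitrile imine. C2-O4 rises to a double bond. C5-N1 is a triple bond in the product as drawn, with a formal plus charge on N1, and a formal minus charge sits on N7. The structures are the gas-phase ones throughout, and a solvent model is laid on them in single-point calculations; a barrier is counted from the reactant at its lowest located minimum; one level serves throughout, B3LYP-D3(BJ)/def2-SVP, and the energies are electronic. From the gas phase to a conductor-like polarizable continuum model of acetonitrile this step's barrier goes from 47.1 kcal/mol to 43.0 kcal/mol, and the shift is -4.1 kcal/mol. In the class as counted, 111 steps, a median shift of -4.0 kcal/mol is found, and a span of -5.4 kcal/mol to -2.7 kcal/mol for eight of ten; this step, itself counted, lies within that span. If a further step of this class is in question, the barrier in the gas phase less 4.0 kcal/mol serves as the estimate of the one in the conductor-like model of acetonitrile; that estimate has a margin of 1.4 kcal/mol, the span's greatest distance from the median; the margin takes up the spread of the shift: how near a continuum model comes to a real solvent is another matter. Worked through for this step, 47.1 kcal/mol less 4.0 kcal/mol equals 43.1 kcal/mol; the calculation in the conductor-like model of acetonitrile gives 43.0 kcal/mol; the gap, 0.1 kcal/mol, lies inside the margin; had nothing been taken off, 4.1 kcal/mol would lie between the two.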